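For the step `CCO[c:8]1nc[cH:7][n:4][n:2]1.Fc1ccccc1[C:5]#[CH:6]>>CCO[c:8]1nc[cH:7][c:5](-c2ccccc2F)[cH:6]1.[N:4]#[N:2]`, in which partner A is `CCO[c:8]1nc[cH:7][n:4][n:2]1`, which bears N2, N4, C7 and C8, and partner B is `[CH:6]#[C:5]c1ccccc1F`, which bears C5 and C6, which bonds change, what does the transition state look like, and how high is the barrier?

Begin with the frontier orbitals, where partner A has the HOMO of partner A at -6.4 eV at B3LYP-D3(BJ)/def2-SVP and the LUMO of partner A at -2.1 eV at B3LYP-D3(BJ)/def2-SVP. Partner B has the HOMO of partner B at -6.7 eV at B3LYP-D3(BJ)/def2-SVP and the LUMO of partner B at -1.3 eV at B3LYP-D3(BJ)/def2-SVP. Which partner gives electrons to the other, judged by the spacing of these levels? The gap from the HOMO of partner A to the LUMO of partner B at B3LYP-D3(BJ)/def2-SVP, 5.1 eV, is larger than the gap from the HOMO of partner B to the LUMO of partner A at B3LYP-D3(BJ)/def2-SVP, 4.6 eV.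

As drawn, from left to right, this step is a Diels-Alder reaction of a triazine or pyridazine with an alkyne in which dinitrogen leaves in the same kinetic step. From the saddle point the path followed at this level leads down to the aromatic ring and dinitrogen and passes the bicyclic adduct's geometry without stopping at a minimum.

Now the drawn structures. Partner A is a six-membered ring holding three nitrogen atoms, and the ethoxy group sits on C8. C8 is bonded to N2, N2 to N4, and N4 to C7, which carries a hydrogen. Partner B is a terminal alkyne: C6 carries a hydrogen, and C5 carries the fluorophenyl ring. Two bonds form, C8-C6 and C7-C5, and two bonds break, C8-N2 and N4-C7. N2 and N4 leave as dinitrogen. The other product is a six-membered ring with one nitrogen atom, and it carries both the ethoxy group and the fluorophenyl ring. Each new bond has one substituted end: C8 in the one, C5 in the other.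

That leaves three open questions. Do the two new bonds form in step? Do the two old bonds give way along with them, or do they wait? Where between reactant and product does the transition state lie?

Bond orders are Wiberg bond orders in the IAO basis and charges are IAO charges, at B3LYP-D3(BJ)/def2-SVP.

The saddle point has a single imaginary frequency of 544i cm-1 and lengths of 2.07 Å for C8-C6 and 2.16 Å for C7-C5 and 1.40 Å for C8-N2 and 1.39 Å for N4-C7 at the transition state. The reactant end of the path has C8-N2 at 1.35 Å at the reactant end of the path and N4-C7 at 1.34 Å. The product end has C8-C6 at 1.41 Å at the product end of the path and C7-C5 at 1.41 Å.

How far has each bond travelled toward its final order? C8-C6 stands at 30% of its change in bond order at the transition state, and C7-C5 stands at 26% of its change in bond order. For the breaking bonds, C8-N2 stands at 15% of its change in bond order, and N4-C7 stands at 14% of its change in bond order. As for the sequence, along the path C8-C6 and C7-C5 change together, and along the path C8-N2 and N4-C7 change together. Along the path C8-C6 changes before C8-N2, and along the path N4-C7 lags behind C7-C5. On average the four forming and breaking bonds stand at 21% of their change in bond order at the transition state, and the transition state is early. The path runs in two stages through a single transition state, with no minimum between them.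

Which bonds carry the motion across the saddle? C8-C6 makes up 53% of the stretching of the four forming and breaking bonds in the imaginary mode, and C7-C5 makes up 44% of the stretching of the four forming and breaking bonds in the imaginary mode.

Does charge move on the alkyne carbons on the way there? Partner B starts with -0.19 e on C6 at the reactant end of the path and -0.03 e on C5. At the saddle point it has -0.20 e on C6 at the transition state and 0.00 e on C5.

Now the height of the step. The level is PBE0-D3(BJ)/def2-TZVP//B3LYP-D3(BJ)/def2-SVP in the gas phase, the energies are given in electronic energy with zero-point energy and a barrier is counted from the separated molecules, unless something else is named. In this calculation the climb amounts to a 22.9 kcal/mol barrier at PBE0-D3(BJ)/def2-TZVP//B3LYP-D3(BJ)/def2-SVP in the gas phase, in electronic energy with zero-point energy, above the separated molecules.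

How is the cost shared between bending the partners into shape and their interaction? The 25.5 kcal/mol of electronic energy to distort partner A, the 14.5 kcal/mol of electronic energy to distort partner B and the electronic interaction energy of -17.2 kcal/mol between them add up to the barrier of 22.8 kcal/mol in electronic energy above the separated molecules at B3LYP-D3(BJ)/def2-SVP in the gas phase.

Where does the step end? The calculation closes it with a -96.3 kcal/mol reaction energy at PBE0-D3(BJ)/def2-TZVP//B3LYP-D3(BJ)/def2-SVP in the gas phase, in electronic energy with zero-point energy, between the separate, relaxed molecules of the two sides.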